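Start with the drawing: `C/[C:6](=[CH:9]/[C:1](C(F)(F)F)=[O:5])[O:7][C:4](=O)c1ccc(Cl)cc1>>C[C:6](/[CH:9]=[C:1](/C(F)(F)F)[O:5][C:4](=O)c1ccc(Cl)cc1)=[O:7]`. What sits on the atoms that react? C4 is a carbonyl carbon, and it carries a chlorophenyl ring and its own carbonyl oxygen. On the left of the arrow it is joined to O7, and O7 sits on C6. C6 bears a methyl group and a double bond to C9. C9 has one hydrogen and is joined to C1, and C1 bears a trifluoromethyl group and a double bond to O5. So O7 and O5 stand at the two ends of a chain of three carbons: C6, C9 and C1.

What changes on the right of the arrow? O5-C4 forms and O7-C4 breaks. C6-O7 rises to a double bond, and so does C1-C9. O5-C1 drops to a single bond, and so does C9-C6. As drawn, from left to right, this step is a 1,5-shift of an acyl group between the two oxygens of an enol ester of a 1,3-dicarbonyl compound.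

The saddle point and the minima on both sides were optimised at B3LYP-D3(BJ)/def2-SVP, and each other level you meet today is a single point on those geometries. So what do you want to ask? How high is the barrier at each level? How far apart are the numbers from one level to another? And what separates the two sides of the step?

You need one convention for all that comes next: the level is B3LYP-D3(BJ)/def2-SVP in the gas phase and the energies are given in electronic energy, unless something else is named; a barrier is counted from the reactant at its lowest located minimum.

Take the differences between levels now and the barriers themselves afterwards. Our first level swaps the basis set alone. Set against B3LYP-D3(BJ)/def2-SVP, B3LYP-D3(BJ)/6-31G(d)//B3LYP-D3(BJ)/def2-SVP moves the barrier, counted from the reactant at its lowest located minimum, by 0.5 kcal/mol, which counts as about the same, both in electronic energy in the gas phase. The next level has another functional and another basis set. Set against B3LYP-D3(BJ)/def2-SVP, PBE0-D3(BJ)/def2-TZVP//B3LYP-D3(BJ)/def2-SVP moves the barrier, counted from the reactant at its lowest located minimum, by 0.2 kcal/mol, which counts as about the same, both in electronic energy in the gas phase. The last level has another functional on the basis set of the geometry. Set against B3LYP-D3(BJ)/def2-SVP, ωB97X-D/def2-SVP//B3LYP-D3(BJ)/def2-SVP raises the barrier, counted from the reactant at its lowest located minimum, by 2.9 kcal/mol, both in electronic energy in the gas phase.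

Now for the barriers themselves, in that order. You begin with a barrier of 16.0 kcal/mol in electronic energy above the reactant at its lowest located minimum at B3LYP-D3(BJ)/def2-SVP in the gas phase. Next in line stands a barrier of 15.5 kcal/mol in electronic energy above the reactant at its lowest located minimum at B3LYP-D3(BJ)/6-31G(d)//B3LYP-D3(BJ)/def2-SVP in the gas phase. Then you have a barrier of 16.1 kcal/mol in electronic energy above the reactant at its lowest located minimum at PBE0-D3(BJ)/def2-TZVP//B3LYP-D3(BJ)/def2-SVP in the gas phase. The row closes with a barrier of 18.9 kcal/mol in electronic energy above the reactant at its lowest located minimum at ωB97X-D/def2-SVP//B3LYP-D3(BJ)/def2-SVP in the gas phase.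

And the two ends of the path, what lies between them? You begin with a reaction energy in electronic energy between the separate, relaxed molecules of the two sides at B3LYP-D3(BJ)/def2-SVP in the gas phase that comes to 0.2 kcal/mol. Next in line stands a reaction energy in electronic energy between the separate, relaxed molecules of the two sides at B3LYP-D3(BJ)/6-31G(d)//B3LYP-D3(BJ)/def2-SVP in the gas phase that comes to 0.2 kcal/mol. Then you have a reaction energy in electronic energy between the separate, relaxed molecules of the two sides at PBE0-D3(BJ)/def2-TZVP//B3LYP-D3(BJ)/def2-SVP in the gas phase that comes to 0.5 kcal/mol. The row closes with a reaction energy in electronic energy between the separate, relaxed molecules of the two sides at ωB97X-D/def2-SVP//B3LYP-D3(BJ)/def2-SVP in the gas phase that comes to 0.1 kcal/mol.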